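Notes to self on the ring closure `N/[CH:2]=[C:1](\N)O[C:3](O)=[O:8]>>N[C@@H:2]1[O:8][C@@:3]2(O)O[C@:1]21N`.

Start with what the drawing shows. The reactant `N/[CH:2]=[C:1](\N)O[C:3](=[O:8])O` has a double bond between C1 and C2. C2 bears an amino group and one hydrogen. C1 bears a second amino group and an oxygen that links it to C3. C3 is the carbonyl carbon of the carbonic acid end: it holds a hydroxyl group, the linking oxygen and the doubly bonded O8. In the product `N[C@@H:2]1[O:8][C@@:3]2(O)O[C@@:1]12N` two bonds are new. C3-C1 forms, and with the linking oxygen that makes a ring of three atoms. C2-O8 forms, and that makes a ring of four atoms out of C1, C2, O8 and C3. The two rings share the C3-C1 edge. C1-C2 drops to a single bond, and C3-O8 drops to a single bond. The reacting atoms make a ring of four atoms at the transition state.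

Now what one would expect from the structures alone. The forecaster reasoned that the doubly fused small-ring skeleton would be costly and that the conjugation of the carbonyl group and of the diaminoalkene would be given up. It expected the transition state to be late and to carry much of that cost, so the barrier should be very large. On the sequence, the forecaster argued that the amino group on C2 would push electron density toward C1, so that C1 should be the nucleophilic end facing C3. It thought that C1 and C3 would bond with little reorganization, since a single oxygen should hold them close. O8 was expected to have to swing round and give up its carbonyl character, so it should reach C2 afterwards. The forecaster held that the amino groups would steady positive character on C2 and that the oxygen substituents would steady negative character on O8. From that it expected a path in two stages through a single transition state.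

Conventions before any numbers: the level is B3LYP-D3(BJ)/def2-SVP in the gas phase and the energies are given in electronic energy, unless something else is named; a barrier is counted from the minimum at the reactant end of the path. Also, the charges are IAO charges and the bond orders are of Wiberg's kind, in the IAO basis.

Now walk the path. The thing to look at near the top of the climb is how each of the two new contacts stands. The calculation gives this point close to the summit: 49% into the stretch of the path in which the bonds change, the electronic energy at B3LYP-D3(BJ)/def2-SVP in the gas phase stands at 59.3 kcal/mol above the minimum at the reactant end of the path; C3-C1 is 1.52 Å long (bond order 0.75), C2-O8 is 2.21 Å long (0.21). Where is the summit itself? By the calculation, the transition state lies at 56% of the stretch of the path in which the bonds change. On its position: the blind forecast that the transition state would be late holds: judged by how far the bond changes have come, the transition state is late.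

How high is it? The calculation gives a barrier of 59.7 kcal/mol in electronic energy above the minimum at the reactant end of the path at B3LYP-D3(BJ)/def2-SVP in the gas phase. On the same geometries it also gives a barrier of 56.6 kcal/mol in electronic energy above the minimum at the reactant end of the path at ωB97M-V/def2-TZVP//B3LYP-D3(BJ)/def2-SVP in the gas phase. On the height: the blind forecast of 55.0 kcal/mol for the barrier in electronic energy above the minimum at the reactant end of the path at B3LYP-D3(BJ)/def2-SVP in the gas phase came out 4.7 kcal/mol too low.

Next, look at the product end of the stretch, and again at both new bonds. There, 99% into the stretch of the path in which the bonds change, the electronic energy at B3LYP-D3(BJ)/def2-SVP in the gas phase stands at 53.1 kcal/mol above the minimum at the reactant end of the path; C3-C1 is 1.44 Å long (bond order 0.90), C2-O8 is 1.61 Å long (0.73).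

Do the two bonds change together or one after the other? The calculation says that C3-C1 reaches half of its change at 31% of the stretch of the path in which the bonds change, and that C2-O8 reaches half of its change at 67% of that stretch. On the sequence: the blind forecast that C3-C1 would change before C2-O8 along the path holds: along the path C2-O8 lags behind C3-C1.

What remains is the number of stages. On the shape of the path: the forecast that the path would run in two stages does not hold: the path runs in one stage.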